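What sits on the reacting atoms of `O=[S@@:3](Cc1ccccc1)[O:6][CH2:9][CH:5]=[CH2:2]>>O=[S@:3](Cc1ccccc1)([CH2:2][CH:5]=[CH2:9])=[O:6]`? Sulfur S3 carries a benzyl group, an unlabelled doubly bonded oxygen and the singly bonded oxygen O6. O6 is bonded to the methylene carbon C9, C9 is joined to the methine carbon C5, and C5 is double-bonded to the terminal methylene carbon C2. The three-carbon chain bears no substituent.

As drawn, from left to right, this step is a [2,3] rearrangement of an allyl sulfinate to an allyl sulfone.

Which bonds change? The new bond C2-S3 forms, joining the terminal methylene carbon to sulfur, and C9-O6 breaks, parting O6 from the carbon chain. Within the chain, C2-C5 drops to a single bond and C5-C9 rises to a double bond. At sulfur, O6-S3 rises to a double bond.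

What ring do the reacting atoms make? At the saddle point, S3, O6, C9, C5 and C2 form a ring of five atoms.

What is new in the product? It is a sulfone: S3 now bears two doubly bonded oxygens and C2, and C9 ends the chain as a terminal methylene carbon.

Gas phase, electronic energies, barriers from the reactant at its lowest located minimum; the geometries come from B3LYP-D3(BJ)/def2-SVP. 34.2 kcal/mol at B3LYP-D3(BJ)/def2-SVP, 26.9 kcal/mol at B3LYP-D3(BJ)/def2-TZVP: this step's barrier moves by -7.3 kcal/mol between the two. The 38 steps of its class computed alike show -7.2 kcal/mol in the median for that change, eight of ten between -7.8 kcal/mol and -6.3 kcal/mol: this step lies inside that span. For a next step computed alike expect the barrier at B3LYP-D3(BJ)/def2-TZVP within 0.9 kcal/mol of its barrier at B3LYP-D3(BJ)/def2-SVP plus the class's median: of the steps counted, eight of ten or more bear that out. If nothing is added, this step's barrier at B3LYP-D3(BJ)/def2-SVP is 7.3 kcal/mol off the one at B3LYP-D3(BJ)/def2-TZVP; once the median is added the distance is 0.1 kcal/mol (the sum: 27.0 kcal/mol): within the allowance. The 38 steps counted include this step.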